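Student: What has to happen in this step, `COC[C:7]#[N+:2][S-:3].CC(C)N(C)[C:8]#[N:4]>>COC[c:7]1[n:2][s:3][c:8](N(C)C(C)C)[n:4]1`?

Tutor: Two bonds have to be made, C7-N4 and S3-C8, and no bond breaks outright. C7-N2 and N4-C8 are drawn as triple bonds on the left and as bonds of the new ring on the right. The step drawn here, read from left to right, is a 1,3-dipolar cycloaddition of a nitrile sulfide to a cyano group. Partner A is `COC[C:7]#[N+:2][S-:3]`, which bears N2, S3 and C7, and partner B is `CC(C)N(C)[C:8]#[N:4]`, which bears N4 and C8. C7 carries a methoxymethyl group, and C8 carries a nitrogen with a methyl group and an isopropyl group. The product is a five-membered ring.

One convention for what comes: charges are IAO charges and bond orders are Wiberg bond orders in the IAO basis, at B3LYP-D3(BJ)/def2-SVP. Now the open questions. How far apart are the reacting atoms at the saddle point? Which new bond has come further there? Which partner gives electrons to the other? What does it cost to bend each partner into shape? How high is the climb, and where does the step end?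

Take the distances. The saddle point shows C7-N4 at 2.06 Å and S3-C8 at 2.79 Å at the transition state. The ring at the end of the step has a C7-N4 distance of 1.37 Å at the product end of the path and an S3-C8 distance of 1.77 Å.

Next, the bonds themselves. The two new bonds appear as C7-N4 with a bond order of 0.28 at the transition state and S3-C8 with a bond order of 0.20. The two drawn triple bonds appear as C7-N2 with a bond order of 2.24 and N4-C8 with a bond order of 2.43. On average the two forming bonds stand at 20% of their change in bond order, and C7-N4 and S3-C8 are about equally far along at the transition state. The saddle point is early, and along the path the bonds change in one stage.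

For the electrons, look at the frontier orbitals: the gap from the HOMO of partner B to the LUMO of partner A at B3LYP-D3(BJ)/def2-SVP, 5.7 eV, is smaller than the gap from the HOMO of partner A to the LUMO of partner B at B3LYP-D3(BJ)/def2-SVP, 6.9 eV. The saddle point carries a net charge of 0.02 e on partner A at the transition state and a net charge of -0.02 e on partner B at the transition state.

Now we turn to energies. What follows is electronic energy at ωB97M-V/def2-TZVP on geometries from B3LYP-D3(BJ)/def2-SVP in the gas phase, with each barrier counted from the complex of the two partners, wherever nothing else is named. For the cost of bending, the electronic distortion energy of partner B at B3LYP-D3(BJ)/def2-SVP in the gas phase, 6.3 kcal/mol, is smaller than that of partner A, 13.8 kcal/mol. Against that cost stands an electronic interaction energy of -19.3 kcal/mol between the two distorted partners at the transition state at B3LYP-D3(BJ)/def2-SVP in the gas phase.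

The climb itself comes out as a 15.1 kcal/mol barrier at ωB97M-V/def2-TZVP//B3LYP-D3(BJ)/def2-SVP in the gas phase, in electronic energy, above the complex of the two partners. The step ends with a reaction energy of -53.8 kcal/mol at ωB97M-V/def2-TZVP//B3LYP-D3(BJ)/def2-SVP in the gas phase, in electronic energy, between the minima at the two ends of the path.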